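`CC(C)(C)[C@@H:6]1[CH:9]=[CH:5][CH2:3][S@:8](=O)[O:4]1>>CC(C)(C)/[CH:6]=[CH:9]/[CH:5]=[CH2:3].O=[S:8]=[O:4]`

`O=[N+]([O-])c1cccc([C@H:6]2[CH:9]=[CH:5][CH2:3][S@@:8](=O)[O:4]2)c1>>O=[N+]([O-])c1cccc(/[CH:6]=[CH:9]/[CH:5]=[CH2:3])c1.O=[S:8]=[O:4]`

The two reactions shown share their class: either one, taken from left to right as drawn, is a retro-hetero-Diels-Alder loss of sulfur dioxide from a sultine to a diene.

The two members share one reacting core, and its labels run alike through both reactions. On the left-hand side of the tert-butyl member and of the 3-nitrophenyl member stands a single molecule, a sultine, whose six-membered ring runs through C6, C9, C5, C3, S8 and O4 and closes at C6. C9 and C5 carry the double bond of that ring, and S8 bears an oxygen outside the ring as well as O4. On the right-hand side stand two molecules: a diene with the carbon chain C6, C9, C5, C3, and sulfur dioxide, which holds S8 and O4. The ring is opened at two places: C3-S8 breaks and C6-O4 breaks. C3-C5 rises to a double bond, and so does C9-C6, while C5-C9 drops to a single bond. O4-S8 rises to a double bond.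

The one group that is changed is the substituent on C6: a tert-butyl group in the tert-butyl member, a 3-nitrophenyl group in the 3-nitrophenyl member. On the left-hand side it stands directly on C6, the atom at which C6-O4 breaks. On the right-hand side it stands on the same atom, now a terminal carbon of the diene, doubly bonded to C9. Within the 3-nitrophenyl group, one ring carbon is joined to C6, and the nitro group stands meta to that carbon, away from the atoms whose bonds change.

The same structures, those optimised at B3LYP-D3(BJ)/def2-SVP, are used at both levels; what is compared throughout is the electronic reaction energy in the gas phase; both reaction energies are defined alike: the difference between the separate, relaxed molecules of the two sides, with the left-hand side subtracted; two reaction energies within 1.0 kcal/mol of each other are too close to call; otherwise the more negative one is named as the lower.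

The reaction energies at M06-2X/def2-TZVP are 10.2 kcal/mol (the tert-butyl member) and 6.5 kcal/mol (the 3-nitrophenyl member), so that the 3-nitrophenyl member lies 3.7 kcal/mol lower.

For the reaction energy at ωB97M-V/def2-TZVP the calculation returns 8.3 kcal/mol for the tert-butyl member and 5.5 kcal/mol for the 3-nitrophenyl member: a difference of 2.8 kcal/mol, and the 3-nitrophenyl member lies lower.

On paper, the 3-nitrophenyl member's reaction forwards and the tert-butyl member's backwards add up to an exchange, whose energy is the 3-nitrophenyl member's reaction energy less the tert-butyl member's.

From M06-2X/def2-TZVP to ωB97M-V/def2-TZVP, -1.9 kcal/mol is the shift of the tert-butyl member's reaction energy and -1.0 kcal/mol that of the 3-nitrophenyl member's; the difference was -3.7 kcal/mol and becomes -2.8 kcal/mol: a change of 0.9 kcal/mol.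

Within the class (306 counted pairs from 266 reactions), the median shift of a reaction energy is 1.9 kcal/mol in size, the median change of a difference 0.2 kcal/mol; eight in ten differences change by 0.7 kcal/mol or less; of 133 pairs with a lower member at M06-2X/def2-TZVP, that member is still the lower at ωB97M-V/def2-TZVP in 118, the other one in none, and the call is too close in 15; the pairs counted for the class include this pair.

Looking ahead to the next pair of this class, take the difference at ωB97M-V/def2-TZVP to be its value at M06-2X/def2-TZVP: within 0.7 kcal/mol of that value eight times out of ten; of the 133 ranked pairs the ranking survives in 118; for a single reaction energy the median shift is 1.9 kcal/mol: at least twice a difference's 0.2 kcal/mol; the counts compare one setting with the other and give no verdict on either level.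

In this pair the difference changes by 0.9 kcal/mol, outside the rule's 0.7 kcal/mol; the ranking is the same both times: the 3-nitrophenyl member lies lower at M06-2X/def2-TZVP and at ωB97M-V/def2-TZVP.

How often such an estimate holds was counted on some computed cases of the class; for further cases it may hold less often.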